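`C1CC1[N+:2](=[CH2:6])[O-:9].FC(F)(F)C[C:7]#[CH:3]>>FC(F)(F)C[C:7]1=[CH:3][O:9][N:2](C2CC2)[CH2:6]1`

`COC(=O)C[N+:2](=[CH2:6])[O-:9].FC(F)(F)C[C:7]#[CH:3]>>COC(=O)C[N:2]1[CH2:6][C:7](CC(F)(F)F)=[CH:3][O:9]1`

Each of the two reactions drawn here, read from left to right, is a 1,3-dipolar cycloaddition of a nitrone to an alkyne.

The cyclopropyl member and the (methoxycarbonyl)methyl member share the alkyne and the three-atom reacting chain of the nitrone. The alkyne is terminal: C3 carries a hydrogen, and C7 carries a methylene that bears a trifluoromethyl group. The nitrone chain runs from the methylene end C6 through N2 to O9, with a double bond between C6 and N2, a formal positive charge on N2 and a formal negative charge on O9.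

In both reactions two bonds form, C6-C7 and O9-C3. C6-N2 drops to a single bond, and C7-C3 drops from a triple to a double bond. No bond breaks as drawn.

The one group that is changed stands on N2. In the cyclopropyl member it is a three-membered carbon ring, joined to N2 through one ring carbon. In the (methoxycarbonyl)methyl member it is a methylene on N2 that carries a methyl ester, so a methylene separates the ester group from N2. N2 forms neither of the new bonds, but it loses its double bond to C6 and lies next to C6 and O9, the two nitrone atoms that form them.

Each product is a neutral five-membered ring that runs O9, N2, C6, C7, C3 and closes back to O9. Its double bond lies between C7 and C3. C7 keeps the methylene with the trifluoromethyl group, and N2 keeps the group that names the member.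

The barriers are told at B3LYP-D3(BJ)/def2-SVP, in the gas phase, all of them; a gap is called only where it is larger than 1.0 kcal/mol; no structure is optimised anew for the other kind of energy: geometries and harmonic frequencies are those of B3LYP-D3(BJ)/def2-SVP; both members' barriers are counted from the separated molecules; 298.15 K and 1 atm, ideal gas, are the conditions of the free energies; at the saddle point the two molecules move as one: of two molecules' translation and rotation only one molecule's is left, and the free energy counts that loss where the electronic energy does not.

In electronic energy, the cyclopropyl member has a barrier of 8.0 kcal/mol and the (methoxycarbonyl)methyl member one of 2.8 kcal/mol; between the two lies a gap of 5.2 kcal/mol, the (methoxycarbonyl)methyl member being the lower.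

For the cyclopropyl member the barrier in free energy is 21.9 kcal/mol, for the (methoxycarbonyl)methyl member it is 18.4 kcal/mol: the (methoxycarbonyl)methyl member has the lower one, by 3.5 kcal/mol.

With the change of the kind of energy the cyclopropyl member's barrier moves by +13.9 kcal/mol and the (methoxycarbonyl)methyl member's by +15.6 kcal/mol; the (methoxycarbonyl)methyl member's barrier less the cyclopropyl member's makes a gap of -5.2 kcal/mol before the change and of -3.5 kcal/mol after, a move of 1.7 kcal/mol.

For the 264 pairs counted in this class, which 272 reactions make up, the median size of a barrier's move is 13.4 kcal/mol, that of a gap's move 0.5 kcal/mol; 0.9 kcal/mol or less holds for eight of ten gaps; 181 of the pairs have a gap that is called in electronic energy: in free energy the order is kept in 162 of these, turned round in none and too close to call in 19; this pair is among those counted.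

If a further pair of this class is in question, carry the gap over from electronic energy to free energy unchanged and allow 0.9 kcal/mol, which covers eight cases of ten; the barriers themselves move at least twice as far: 13.4 kcal/mol in the median against 0.5 kcal/mol; how true the harmonic treatment is lies outside these numbers.

For this pair the gap's move is 1.7 kcal/mol: beyond the 0.9 kcal/mol of eight in ten; the pair's order holds: the (methoxycarbonyl)methyl member has the lower barrier in electronic energy and in free energy.

How often such an estimate holds was counted on some computed cases of the class; for further cases it may hold less often.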